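Bonds to make and bonds to break, named by atom label, come straight off the drawing: `N[CH:3](/C=C/O)[OH:6]>>N[C:3](/C=C/O)=[O:6].[H][H]`. In this step, as in every member of its class, a hydrogen-hydrogen bond forms, a carbon-hydrogen bond breaks, a hydrogen-oxygen bond breaks and a carbon-oxygen single bond becomes a double bond; the members are steps that start from one molecule, all from two public data sets and recomputed here. Membership goes by the changing bonds and by which of them share an atom, not by what else the molecule bears; the largest member has 9 non-hydrogen atoms. H6-H3 is the bond to make. C3-H3 and O6-H6 are the two bonds to break, and C3-O6 rises to a double bond. The starting molecule is a short open chain, and C3 is its saturated carbon, with four single bonds to four different neighbours: the amino nitrogen, the oxygen O6 with its hydrogen H6, the hydrogen H3, and a carbon of a carbon-carbon double bond drawn trans. The carbon at the far end of that double bond bears a second hydroxyl group, which makes that end an enol. The two hydrogens that pair up start on directly bonded atoms, H3 on C3 and H6 on O6. At the saddle point C3, O6, H6 and H3 form a ring of four atoms. Two molecules come out: dihydrogen, made of H6 and H3, and an amide in which C3 bears the carbonyl oxygen O6, the amino nitrogen and the alkenyl carbon, and no hydrogen. Gas phase, electronic energies, barriers from the minimum at the reactant end of the path; the geometries come from B3LYP-D3(BJ)/def2-SVP. From M06-2X/def2-TZVP to ωB97M-V/def2-TZVP this step's barrier goes from 69.4 kcal/mol to 67.0 kcal/mol: by -2.4 kcal/mol. For that change the class's median is -1.8 kcal/mol over 106 steps computed alike; eight of ten lie between -2.7 kcal/mol and -1.4 kcal/mol; this step lies inside that span. What carries over to a next step computed alike is the barrier at M06-2X/def2-TZVP plus the class's median, with an allowance of 0.9 kcal/mol, as an estimate of the barrier at ωB97M-V/def2-TZVP: of the steps counted, eight of ten or more bear that out. Taken as it is, this step's barrier at M06-2X/def2-TZVP misses the one at ωB97M-V/def2-TZVP by 2.4 kcal/mol; with the median added the sum reads 67.6 kcal/mol and misses by 0.6 kcal/mol: within the allowance. This step is itself among the 106 steps counted.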